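The first thought on seeing these structures would be the small ring. The drawing is `CCO[C:9]1=[CH:4][C:1](=O)[C@@H:5]1F>>CCO/[C:9]([CH:4]=[C:1]=O)=[CH:5]/F`. On the left stands a four-membered ring of C1, C4, C9 and C5. C1 carries the carbonyl oxygen and C4 carries one hydrogen. C9 carries the ethoxy group, and C5 carries the fluorine and one hydrogen. The ring double bond lies between C9 and C4. On the right the ring is gone, and a chain runs from the ketene oxygen through C1 and C4 to C9 and on to C5. Four bonds change. C1-C5 breaks. C1-C4 rises to a double bond. C9-C5 rises to a double bond, and C4-C9 drops to a single bond. The ethoxy group stays on C9 and the fluorine stays on C5.

As drawn, from left to right, this step is an electrocyclic ring opening of a cyclobutenone to a vinylketene.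

The forecaster reasoned that the fluorine on C5 would have to swing inward toward C4 during the opening. It argued that the lone pairs of the fluorine would then press against the electrons of the breaking bond. The forecaster concluded that this inward swing would raise the barrier over that of an outward swing. It pictured partial positive character building at C9 during the opening. It reasoned that the ethoxy group on C9 would stabilize that character and the developing vinylketene. It judged that this help would offset part of the fluorine penalty. It thought the carbonyl at C1 would make the opening relatively easy. The forecaster guessed a definite barrier from this balance. The inward swing was thought to delay the stabilization. The forecaster reasoned that the transition state would shift somewhat later than in a simple cyclobutenone. It concluded that the transition state would still be central. The forecaster guessed a length for C1-C5 at the transition state between a single bond and full separation.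

Now to the calculation. What follows is electronic energy at ωB97M-V/def2-TZVP on geometries from B3LYP-D3(BJ)/def2-SVP in the gas phase wherever nothing else is named, with each barrier counted from the reactant at its lowest located minimum. How high is the climb? The calculation gives a barrier in electronic energy above the reactant at its lowest located minimum at ωB97M-V/def2-TZVP//B3LYP-D3(BJ)/def2-SVP in the gas phase that comes to 36.1 kcal/mol. The blind forecast of 33.0 kcal/mol for the barrier in electronic energy above the reactant at its lowest located minimum at ωB97M-V/def2-TZVP//B3LYP-D3(BJ)/def2-SVP in the gas phase was 3.1 kcal/mol too low.

The saddle point carries a single imaginary frequency of 519i cm-1, and the path runs in one stage. For the step as a whole there is a 5.7 kcal/mol reaction energy in electronic energy between the separate, relaxed molecules of the two sides at ωB97M-V/def2-TZVP//B3LYP-D3(BJ)/def2-SVP in the gas phase.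

How far has the breaking bond stretched at the top of the climb? The computed structures have C1-C5 at 1.57 Å at the reactant end of the path and C1-C5 at 2.16 Å at the transition state. The forecast of 2.15 Å for C1-C5 was 0.01 Å too short, which counts as a hit.

Length is one measure of a changing bond, and there are others. By bond order is meant the Wiberg bond order in the IAO basis, by charge the IAO charge, at B3LYP-D3(BJ)/def2-SVP. The breaking bond shows a bond order of 0.37 for C1-C5 at the transition state. The other three bonds show a bond order of 1.38 for C1-C4, a bond order of 1.27 for C9-C5 and a bond order of 1.27 for C4-C9. The carbonyl carbon has a charge of 0.35 e on C1 at the reactant end of the path and a charge of 0.41 e on C1 at the transition state. The fluorine-bearing carbon has a charge of 0.12 e on C5 at the reactant end of the path and a charge of 0.02 e on C5 at the transition state.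

How far along the path does the top of the climb stand? C1-C5 has made 61% of its change in bond order. The blind forecast that the transition state would be central does not hold: the transition state is late.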